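Two bonds have to be made in `C[C:9](O)=[O:7].O[CH:2]=[CH2:6]>>C[C:9]1(O)[O:7][CH:2](O)[CH2:6]1`, C9-C6 and O7-C2, and two double bonds, C2-C6 and C9-O7, have to give way to single bonds. The class of this step gathers steps that start from two molecules, drawn from a public data set and recomputed alike, in each of which, as here, a carbon-carbon bond forms, a carbon-oxygen bond forms, a carbon-carbon double bond becomes a single bond and a carbon-oxygen double bond becomes a single bond. For the class it counts which bonds change and which of them share an atom, nothing else in the molecules; no member has more than 10 non-hydrogen atoms. The first molecule, `C[C:9](=[O:7])O`, is acetic acid: C9 is its carboxyl carbon, and besides the double bond to O7 it carries a methyl group and a hydroxyl group. The second molecule, `[CH2:6]=[CH:2]O`, is vinyl alcohol, the simplest enol. C2 carries a hydroxyl group and one hydrogen, and C6 is a methylene end with two hydrogens. Neither molecule bears a formal charge. The new bonds join the two double bonds end to end: the methylene end C6 bonds to the carboxyl carbon C9, and the hydroxyl-bearing C2 bonds to the carbonyl oxygen O7. At the saddle point the reacting atoms C9, O7, C2 and C6 form a ring of four atoms. The product, `C[C:9]1(O)[CH2:6][CH:2](O)[O:7]1`, is an oxetane, with a new four-membered ring of three carbons and one oxygen. In it C9 has four non-hydrogen neighbours, the methyl group and the hydroxyl group among them, O7 is the ring oxygen, and C2 bears its hydroxyl group and hydrogen beside two ring bonds. Counted from the separated molecules: electronic energies, gas phase, geometries from B3LYP-D3(BJ)/def2-SVP throughout. -4.9 kcal/mol: by so much this step's barrier moves from B3LYP/def2-SVP, 53.6 kcal/mol, to B3LYP-D3(BJ)/def2-SVP, 48.7 kcal/mol. That move has a median of -5.7 kcal/mol in its class (193 steps computed alike) and runs from -7.1 kcal/mol to -4.8 kcal/mol in eight of ten: this step lies inside that span. For a next step of this class computed alike, add the class's median to its barrier at B3LYP/def2-SVP and allow 1.4 kcal/mol either way for the barrier at B3LYP-D3(BJ)/def2-SVP: of the steps counted, eight of ten or more bear that out. This step's own barriers, 53.6 kcal/mol at B3LYP/def2-SVP and 48.7 kcal/mol at B3LYP-D3(BJ)/def2-SVP, differ by 4.9 kcal/mol; once the median is added the distance is 0.8 kcal/mol (the sum: 47.9 kcal/mol): within the allowance. This step is one of the 193 steps counted.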